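Which groups sit on the reacting atoms, and which sit next to them? Read them off the reaction as drawn: `CS[C:9](=[S:7])[O:2][C@@:4](C)(C(F)(F)F)[CH3:8]>>CS[C:9]([SH:7])=[O:2].C[C:4](C(F)(F)F)=[CH2:8]`. The step drawn here, read from left to right, is a Chugaev elimination.

Take the reactant, `CS[C:9](=[S:7])[O:2][C:4](C)([CH3:8])C(F)(F)F`, a methyl xanthate of a tertiary alcohol. At its centre you have C9, a carbon with three neighbours: the sulfur S7, joined to it by a double bond; the oxygen O2; and a methylsulfanyl group, which stays as it is through the step. Follow O2 outward and you reach C4. What does C4 carry? Four groups and no hydrogen: O2, a methyl group that takes no part, a trifluoromethyl group and C8. The three fluorines sit on a carbon bonded to C4, outside the set of reacting atoms. C8 is another methyl carbon, and one of its three hydrogens is H8.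

What has to change? Two bonds break: H8-C8 and C4-O2. One bond forms: H8-S7, which puts the hydrogen on the thiocarbonyl sulfur. Three further bonds change their order: C8-C4 rises to a double bond, O2-C9 rises to a double bond, and C9-S7 drops to a single bond. At the saddle point, H8, S7, C9, O2, C4 and C8 form a ring of six atoms.

And what do you get? Two molecules: `CS[C:9](=[O:2])[SH:7]`, where C9 bears a carbonyl oxygen and a thiol sulfur beside its methylsulfanyl group, and `[CH2:8]=[C:4](C)C(F)(F)F`, an alkene whose C4 bears the methyl and trifluoromethyl groups and whose C8 is a methylene end.

Electronic energies in the gas phase, barriers from the reactant at its lowest located minimum; both levels on geometries from B3LYP-D3(BJ)/def2-SVP. This step's barrier reads 33.1 kcal/mol at B3LYP-D3(BJ)/def2-SVP and 31.6 kcal/mol at B3LYP-D3(BJ)/def2-TZVP, a move by -1.5 kcal/mol. For that change the class's median is -1.6 kcal/mol over 105 steps computed alike; eight of ten lie between -2.3 kcal/mol and -1.0 kcal/mol; this step lies inside that span. A next step of this class computed alike: its barrier at B3LYP-D3(BJ)/def2-SVP plus the class's median, give or take 0.7 kcal/mol, is what to expect at B3LYP-D3(BJ)/def2-TZVP: it held in eight of ten or more of these steps. On this step itself 33.1 kcal/mol with the median added gives 31.5 kcal/mol, 0.1 kcal/mol from the 31.6 kcal/mol at B3LYP-D3(BJ)/def2-TZVP: within that allowance; without the median added the miss is 1.5 kcal/mol; this step is itself among the 105 steps counted. This step's barrier is better taken from ωB97M-V/def2-TZVP, which on the same geometries gives 39.9 kcal/mol.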